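Start with what the forecaster could see, and what it could not. It had the two drawn structures, the list of bonds that change, and the method; it had no energy, no length and no bond order. You are in the same position for a moment, so look at `CC(=O)[C:9]12O[N:2]1[C:6](N)=[CH:4]2`. C9 carries the acetyl group and is bonded to the ring oxygen, to N2 and to C4. That puts C9 and N2 in a three-membered ring with the oxygen and in a four-membered ring with C6 and C4. The amino group stands on C6. Now look at `CC(=O)[c:9]1o[n:2][c:6](N)[cH:4]1`: one five-membered ring, with the oxygen still joining C9 and N2. What has to happen? C9-N2 breaks, and no other bond of the drawing is made or lost.

How did the forecaster go on from there? The forecaster reasoned that opening two small rings into one delocalised five-membered ring would release a great deal of energy. It reasoned that such a driving force should push the transition state toward the reactant side and should keep the barrier down. The forecaster thought the lone pairs on N2 and on the oxygen would help the bond to stretch in a polar way. It also expected some penalty from orbital symmetry in opening a fused bicycle, so that the barrier would not vanish. For C9-N2 at the transition state it expected only a moderate stretch from the starting value.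

Now the calculation, beginning with geometry. In the optimised reactant you find a C9-N2 distance of 1.46 Å at the reactant end of the path, and at the saddle point a C9-N2 distance of 1.87 Å at the transition state. On this length, the forecast of 1.95 Å for C9-N2 is 0.08 Å longer than the calculated value and counts as a hit.

How far has the bond come in electronic terms? A word on definitions before that: charges are IAO charges and bond orders are Wiberg bond orders in the IAO basis, at B3LYP-D3(BJ)/def2-SVP. The breaking bond keeps a C9-N2 bond order of 0.42 at the transition state, and C9-N2 stands at 63% of its change in bond order. Around the ring the computed values are a C9-C4 bond order of 1.11, a C6-C4 bond order of 1.42 and a C6-N2 bond order of 1.07. Where on the path does that place the saddle point? The blind forecast that the transition state would be early does not hold: the transition state is late.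

That leaves the height of the climb. The convention comes once: what follows is electronic energy at ωB97M-V/def2-TZVP on geometries from B3LYP-D3(BJ)/def2-SVP in the gas phase wherever nothing else is named, with each barrier counted from the minimum at the reactant end of the path. For this ring opening the computed result is a barrier in electronic energy above the minimum at the reactant end of the path at ωB97M-V/def2-TZVP//B3LYP-D3(BJ)/def2-SVP in the gas phase that comes to 23.9 kcal/mol. Set against that number, the blind forecast of 18.0 kcal/mol for the barrier in electronic energy above the minimum at the reactant end of the path at ωB97M-V/def2-TZVP//B3LYP-D3(BJ)/def2-SVP in the gas phase lies 5.9 kcal/mol under the calculated value.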